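I read the groups off the drawing: `[CH2:2]=[N+:4]=[N-:5].O=[N+]([O-])c1ccc([C:9]#[CH:6])cc1>>O=[N+]([O-])c1ccc([C:9]2=[CH:6][CH2:2][N:4]=[N:5]2)cc1`. C9 carries the nitrophenyl ring. C6 carries one hydrogen, and a triple bond joins it to C9. C2 is a methylene end bonded to N4, and N5 is the terminal nitrogen. The step drawn here, read from left to right, is a 1,3-dipolar cycloaddition of a diazo compound to an alkyne. Two bonds must form. C2-C6 forms. N5-C9 forms. C2-N4 drops to a single bond, and C6-C9 drops to a double bond. In the product, a ring of five atoms holds C9, C6, C2, N4 and N5.

How high should the climb be, judged from the structures alone? The forecaster reasoned that the nitrophenyl group should lower the alkyne's empty orbitals. It argued that the alkyne would then be a better acceptor for the dipole. The forecaster thought that bending both linear partners would cost energy. It reasoned that losing part of both pi systems would cost energy too. The forecaster concluded that the barrier should sit beneath that of unactivated partners. For the overall energy, the forecaster argued that two pi bonds would be exchanged for two new single bonds. It expected the new double bond to stay conjugated with the nitroaryl group. The forecaster expected a strongly downhill step.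

Before any number I fix my terms: energies are given in electronic energy at ωB97M-V/def2-TZVP//B3LYP-D3(BJ)/def2-SVP in the gas phase and a barrier is counted from the separated molecules, unless something else is named. The calculation gives a barrier of 14.9 kcal/mol above the separated molecules, in electronic energy at ωB97M-V/def2-TZVP//B3LYP-D3(BJ)/def2-SVP in the gas phase. For this climb, the blind forecast of 13.5 kcal/mol for the barrier in electronic energy above the separated molecules at ωB97M-V/def2-TZVP//B3LYP-D3(BJ)/def2-SVP in the gas phase turned out 1.4 kcal/mol too low, which counts as a hit.

Now I change the kind of energy, one move at a time. Zero-point energy comes next, and I note a barrier of 16.2 kcal/mol above the separated molecules, in electronic energy with zero-point energy at ωB97M-V/def2-TZVP//B3LYP-D3(BJ)/def2-SVP in the gas phase. Enthalpy is the following kind, with a barrier of 15.6 kcal/mol above the separated molecules, in enthalpy at ωB97M-V/def2-TZVP//B3LYP-D3(BJ)/def2-SVP in the gas phase. Free energy arrives as a barrier of 26.6 kcal/mol above the separated molecules, in free energy (harmonic, 1 atm) at ωB97M-V/def2-TZVP//B3LYP-D3(BJ)/def2-SVP in the gas phase. The low-mode treatment brings a barrier of 27.5 kcal/mol above the separated molecules, in free energy (low modes after Grimme, 1 atm) at ωB97M-V/def2-TZVP//B3LYP-D3(BJ)/def2-SVP in the gas phase.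

Now the standard state. The standard state of a free energy for dissolved molecules is a fixed concentration of unit molarity, not a fixed pressure. That state gives a barrier of 24.7 kcal/mol above the separated molecules, in free energy (harmonic, 1 M) at ωB97M-V/def2-TZVP//B3LYP-D3(BJ)/def2-SVP in the gas phase. With the low-mode treatment it comes to a barrier of 25.6 kcal/mol above the separated molecules, in free energy (low modes after Grimme, 1 M) at ωB97M-V/def2-TZVP//B3LYP-D3(BJ)/def2-SVP in the gas phase.

Next I move the zero. The two partners can also start from their complex, the minimum at the reactant end of the path. From that start I find a barrier of 17.5 kcal/mol above the complex of the two partners, in electronic energy at ωB97M-V/def2-TZVP//B3LYP-D3(BJ)/def2-SVP in the gas phase. The free-energy count from the same start stands at a barrier of 21.2 kcal/mol above the complex of the two partners, in free energy (harmonic, 1 M) at ωB97M-V/def2-TZVP//B3LYP-D3(BJ)/def2-SVP in the gas phase.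

Where does the step lead? The calculation ends it with a -58.1 kcal/mol reaction energy between the separate, relaxed molecules of the two sides, in electronic energy at ωB97M-V/def2-TZVP//B3LYP-D3(BJ)/def2-SVP in the gas phase. The blind forecast of -41.0 kcal/mol for the reaction energy in electronic energy between the separate, relaxed molecules of the two sides at ωB97M-V/def2-TZVP//B3LYP-D3(BJ)/def2-SVP in the gas phase turned out 17.1 kcal/mol too high. The path itself closes with a -55.6 kcal/mol reaction energy between the minima at the two ends of the path, in electronic energy at ωB97M-V/def2-TZVP//B3LYP-D3(BJ)/def2-SVP in the gas phase. I also note a -52.4 kcal/mol reaction energy between the minima at the two ends of the path, in electronic energy at B3LYP-D3(BJ)/def2-SVP in the gas phase.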